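`C1[C@H](C[N:1](C(C)C)C)OC(C1(c1ccccc1)c1ccccc1)=O.[CH2:9](C(NC)=O)[Cl:5]`

Look at N1 in the substrate: it carries a methyl group, an isopropyl group and a methylene group that ties it to a lactone ring bearing two phenyl groups. Now look at C9 in the chloroacetamide: this methylene carbon bears Cl5 and is joined to the amide carbonyl carbon. Here is the step as drawn: `C1[C@H](C[N:1](C(C)C)C)OC(C1(c1ccccc1)c1ccccc1)=O.[CH2:9](C(NC)=O)[Cl:5]>>CNC(=O)[CH2:9][N@+:1](C)(C[C@H]1CC(c2ccccc2)(c2ccccc2)C(=O)O1)C(C)C.[Cl-:5]`.

The drawing shows a displacement of halide from an alkyl halide by a tertiary amine.

Which bonds have to change? N1-C9 forms, and C9-Cl5 breaks. In the product, N1 bears a formal positive charge and Cl5 stands apart as chloride.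

Before any numbers, what would you expect from the structures alone? The forecaster reasoned that separating charge is costly here. It reasoned that only the attraction within the ion pair and a few local contacts would ease that cost. The forecaster thought that the neighbouring amide carbonyl would activate C9. The forecaster expected the amide hydrogen to lean toward the departing chloride. It judged that the alkyl groups on N1 should help carry positive charge. The forecaster argued that the groups on N1 would also push the barrier up and discourage a very short contact with C9. The forecaster expected C9-Cl5 to be stretched beyond its normal length at the saddle point. It expected N1-C9 to be somewhat longer there than in the product.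

Now for the transition state itself. GFN2-xTB supplied the Wiberg bond orders and the charges. How long are the two bonds? The optimised structure has 1.98 Å for N1-C9 and 2.39 Å for C9-Cl5 at the saddle. The forecast of 2.00 Å for N1-C9 ended up 0.02 Å too long. The forecast of 2.38 Å for C9-Cl5 proved 0.01 Å too short. For scale, you have a C9-Cl5 length of 1.79 Å in the path's first minimum and N1-C9 at 1.51 Å at the path's end.

And the bond orders? The saddle point carries N1-C9 with a bond order of 0.41 at the saddle and C9-Cl5 with a bond order of 0.44. Which partner gives up charge? The substrate has given up charge at the transition state, and the chloroacetamide has taken up charge at the saddle point.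

So how high is the climb? Barriers start from the complex of both partners, in gas-phase free energy (1 atm, 298 K, Grimme's treatment of low modes), if nothing else is said. Both geometries and energies were computed with a neural network potential, OrbMol v2. For this step, you get a 37.2 kcal/mol barrier. The blind forecast of 24.0 kcal/mol for the barrier was 13.2 kcal/mol too low. A single starting conformer stands behind the barrier. The potential stands in for ωB97M-V in def2-TZVPD.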